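`[CuH:1]<-1(<-[P:3](C)(C)C)(<-[CH2:4]=[CH:5]1CON/C(Nc1cc(Cl)c(cc1)Cl)=N\C1N(C(C)C)C(=O)C(N=1)=O)<-[P](C)(C)C`

Sitting on Cu1 in this step are a hydride, H1, and a terminal alkene held side-on through C4 and C5.

`[CuH:1]<-1(<-[P:3](C)(C)C)(<-[CH2:4]=[CH:5]1CON/C(Nc1cc(Cl)c(cc1)Cl)=N\C1N(C(C)C)C(=O)C(N=1)=O)<-[P](C)(C)C>>[Cu:1](<-[P:3](C)(C)C)([C@H:5]([CH3:4])CON/C(Nc1ccc(c(c1)Cl)Cl)=N\C1=NC(=O)C(=O)N1C(C)C)<-[P](C)(C)C`

The ligands of Cu1 at the start include two trimethylphosphine ligands. The side chain on C5 ends in a dichlorophenyl group and a five-membered ring carrying carbonyl groups and an isopropyl group. Keep that end of the molecule in mind, but the action is at the metal.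

What happens here is an insertion of an alkene into a copper-hydrogen bond that leaves copper on the inner carbon. In the drawing C4-H1 forms, and Cu1-H1 and Cu1-C4 break. The atom to follow is H1, and the carbon to follow is C4, the terminal one of the alkene, which ends up as a methyl group on C5. The phosphine holding P3 stays on copper throughout, as does its partner.

The drawing leaves me with some questions. Which way round does the alkene take the hydride? The drawing fixed the direction of addition, the calculation did not choose it, and the direction that puts Cu1 on C4 is not told here. Does the hydride have another target in this molecule, such as the ring carbonyl groups? Whether the hydride would take another group of the molecule first was not examined. And which spin state are we on? All three points were calculated as singlets.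

Before reading any shapes, a note on the source of the data.

The geometries and energies were computed with OrbMol v2, a neural network potential; OrbMol v2 approximates ωB97M-V/def2-TZVPD, and a small network trained at this level on like steps corrected geometries and energies alike.

Now the shape, starting with the hydrogen on its way across. Cu1-H1 passes from 1.59 Å in the starting form to 1.60 Å at the top of the barrier. C4-H1 goes from 1.78 Å at the top of the barrier to 1.09 Å in the final form.

Next come the carbons of the alkene and their hold on the metal. Cu1-C4 comes to 2.08 Å at the top of the barrier, against 2.15 Å in the starting form and 3.06 Å in the final form. C5-C4 runs from 1.36 Å in the starting form to 1.41 Å at the top of the barrier and to 1.53 Å in the final form. In the final form Cu1-C5 is 2.03 Å.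

For the phosphine, one pair of values is enough for my notes. Cu1-P3 goes from 2.30 Å at the top of the barrier to 2.28 Å in the final form.

Energies next.

The measure is gas-phase electronic energy, from the starting minimum.

The insertion has to clear a 4.9 kcal/mol barrier.

The barrier rests on a single initial conformer.

Counted from the start, the final form is 24.1 kcal/mol lower. That leaves the product sitting behind a return barrier of 29.0 kcal/mol. One last note to self: zero-point energy is not part of the electronic energies, while a hydrogen moves in this step.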